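`C[Si](C)(C)C[C@@H:4]1[CH:9]=[CH:7][CH2:2][S:6]1(=O)=O`

The sulfone ring of this substrate has five members. S6 carries two oxygens and is bonded to both C4 and C2. C4 bears a trimethylsilylmethyl group, which places silicon one carbon away from it, while C2 is a plain methylene. C9 and C7, between these two ends, share the ring's double bond. The reaction as drawn is `C[Si](C)(C)C[C@@H:4]1[CH:9]=[CH:7][CH2:2][S:6]1(=O)=O>>C[Si](C)(C)C/[CH:4]=[CH:9]\[CH:7]=[CH2:2].O=[S:6]=O`. As drawn, from left to right, this step is a cheletropic loss of sulfur dioxide from a 3-sulfolene to a diene. From the drawing, C4-S6 and C2-S6 break, and S6 leaves with both of its oxygens. C4-C9 rises to a double bond, C7-C2 rises to a double bond, and C9-C7 drops to a single bond.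

The forecaster reasoned that the trimethylsilylmethyl group on C4 would have to swing inward to give the cis arrangement about C4-C9. That inward turn was expected to place the barrier somewhat above that of a bare sulfolene. The forecaster judged the bond from sulfur to the more substituted carbon to be the weaker one. An alkyl substituent on C4 should favour the developing allylic character there, and the nearby silicon should help as well. The forecaster concluded that C4-S6 would change before C2-S6. The forecaster reasoned that no radical intermediate would be needed because sulfur would leave as a closed-shell molecule. It expected a single stage, with one transition state. The forecaster assumed a step somewhat uphill in electronic energy. It concluded that the transition state would be central.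

For the numbers that follow, unless something else is named, an energy here is an electronic energy at B3LYP-D3(BJ)/def2-SVP in the gas phase, and a barrier is counted from the minimum at the reactant end of the path. Throughout, by bond order is meant the Wiberg bond order in the IAO basis. For C4-S6 and C2-S6 the calculation finds that 24% into the stretch of the path in which the bonds change, the electronic energy at B3LYP-D3(BJ)/def2-SVP in the gas phase stands at 13.5 kcal/mol above the minimum at the reactant end of the path; C4-S6 is 2.16 Å long (bond order 0.52), C2-S6 is 2.01 Å long (0.62).

Where does the transition state lie? The transition state comes at 49% of the stretch of the path in which the bonds change. The blind forecast that the transition state would be central holds: judged by how far the bond changes have come at the transition state, 56% on average (under 40% early, over 60% late), the transition state is central; the per cent of the stretch says where it lies on the way, which is another measure.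

The climb to this transition state comes out as a barrier in electronic energy above the minimum at the reactant end of the path at ωB97M-V/def2-TZVP//B3LYP-D3(BJ)/def2-SVP in the gas phase that comes to 35.3 kcal/mol. The path's own profile gives a barrier in electronic energy above the minimum at the reactant end of the path at B3LYP-D3(BJ)/def2-SVP in the gas phase that comes to 20.9 kcal/mol. The blind forecast of 36.0 kcal/mol for the barrier in electronic energy above the minimum at the reactant end of the path at B3LYP-D3(BJ)/def2-SVP in the gas phase came out 15.1 kcal/mol too high.

At sulfur, C4-S6 is half changed at 40% of the stretch of the path in which the bonds change, and C2-S6 is half changed at 48% of that stretch. As for the sequence of these two bonds, the blind forecast that C4-S6 would change before C2-S6 along the path has the numbers leaning in its favour: they put C4-S6 ahead, though not by enough on every measure for a firm call. Concerning the shape of the profile, the forecast that the path would run in one stage holds: the path has a single stage.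

Back at C4-S6 and C2-S6, 97% into the stretch of the path in which the bonds change, the electronic energy at B3LYP-D3(BJ)/def2-SVP in the gas phase stands at 9.9 kcal/mol above the minimum at the reactant end of the path; C4-S6 is 2.84 Å long (bond order 0.05), C2-S6 is 2.83 Å long (0.06). At 97% of that stretch the path is not yet at its end: the energy there lies 9.1 kcal/mol above the minimum at the product end of the path. The step has a reaction energy in electronic energy between the minima at the two ends of the path at B3LYP-D3(BJ)/def2-SVP in the gas phase that comes to 0.8 kcal/mol. On the same geometries the more reliable ωB97M-V/def2-TZVP gives this step a reaction energy of +12.8 kcal/mol.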